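`CC(=O)[CH:4]=[N+:9]=[N-:8].C/[N:1]=[CH:7]/CCC#N`

Two bonds have to be made, C4-C7 and N8-N1: `CC(=O)[CH:4]=[N+:9]=[N-:8].C/[N:1]=[CH:7]/CCC#N>>CC(=O)[C@@H:4]1[N:9]=[N:8][N:1](C)[C@@H:7]1CCC#N`.

As drawn, from left to right, this step is a 1,3-dipolar cycloaddition of a diazo compound to an imine.

Nothing is broken outright. C4-N9 drops to a single bond, and C7-N1 drops to a single bond. On the left stands a diazo ketone. Its C4 carries one hydrogen, an acetyl group and the diazo unit, with N9 as the inner nitrogen, formally positive, and N8 as the terminal nitrogen, formally negative. The other molecule is an imine. Its N1 carries a methyl group and is doubly bonded to C7, and C7 carries one hydrogen and a two-carbon chain that ends in a cyano group. On the right stands a single molecule with no formal charges, built on a five-membered ring of two carbons and three nitrogens, in the order C4, N9, N8, N1, C7. The one double bond of that ring lies between N9 and N8. N1 has three single bonds: to its methyl group, to C7 and to N8. C4 and C7 are both stereocentres, each drawn with a defined configuration.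

One set of geometries, optimised at B3LYP-D3(BJ)/def2-SVP, serves both levels; electronic energies in the gas phase are used throughout; by reaction energy is meant the difference between the separate, relaxed molecules of the two sides. This step's reaction energy reads -18.0 kcal/mol at B3LYP-D3(BJ)/def2-SVP and -10.9 kcal/mol at B3LYP-D3(BJ)/def2-TZVP: a shift of +7.1 kcal/mol. In this class, with 68 steps counted, shifts run from +5.6 kcal/mol to +8.4 kcal/mol in eight cases of ten, with a median of +6.8 kcal/mol; this step, one of those counted, lies inside that span. As to a further step of the class, its reaction energy at B3LYP-D3(BJ)/def2-SVP plus 6.8 kcal/mol stands for the one at B3LYP-D3(BJ)/def2-TZVP; 1.6 kcal/mol is the margin, as far as that span reaches from the median; the margin tells how well the one level can stand in for the other in this class, not how accurate either is. For this step the rule yields -18.0 kcal/mol plus 6.8 kcal/mol, that is -11.2 kcal/mol; the calculation at B3LYP-D3(BJ)/def2-TZVP has -10.9 kcal/mol; the two values lie 0.3 kcal/mol apart, inside the margin. For steps of this kind the more reliable ωB97M-V/def2-TZVP puts the reaction energy about 9 kcal/mol lower than B3LYP-D3(BJ)/def2-TZVP does, which would make it about -20 kcal/mol for this step.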